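`N[CH:8]([C:5](=O)O)[CH2:4]O`

Look at the bonds before anything else. C5-H4 forms, C4-H4 breaks, C8-C5 breaks, and C8-C4 rises to a double bond. That is the whole step, and you can read it off the structures yourself.

The starting molecule is `N[CH:8]([C:5](=O)O)[CH2:4]O`. C8 carries the amino group, the carboxyl carbon C5 and the carbon C4; C4 carries the hydroxyl group and the hydrogen H4. What leaves? The carboxyl group, and it takes H4 along, so you end with `O=[CH:5]O` beside `N/[CH:8]=[CH:4]/O`. Which atoms have to meet for that? H4, C4, C8 and C5: at the saddle point the reacting atoms form a ring of four atoms.

Now the point of today's case. The saddle point and the minima on both sides of it were optimised at B3LYP-D3(BJ)/def2-SVP, in the gas phase. The two other levels you will meet are single points on those same optimised structures. So you have three questions to carry with you. What does the choice of level do to the height of this barrier? Which way does each shift go? And how many kilocalories per mole does each amount to?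

Before any energy, fix the convention: unless something else is named, an energy here is an electronic energy at B3LYP-D3(BJ)/def2-SVP in the gas phase, and a barrier is counted from the minimum at the reactant end of the path.

Take the shifts one level at a time, starting from the level of the geometries. What happens with the Minnesota level? Here going from B3LYP-D3(BJ)/def2-SVP to M06-2X/def2-TZVP//B3LYP-D3(BJ)/def2-SVP, in electronic energy in the gas phase, raises the barrier, counted from the minimum at the reactant end of the path, by 4.7 kcal/mol. And with the range-separated one? In that case going from B3LYP-D3(BJ)/def2-SVP to ωB97M-V/def2-TZVP//B3LYP-D3(BJ)/def2-SVP, in electronic energy in the gas phase, raises the barrier, counted from the minimum at the reactant end of the path, by 2.7 kcal/mol.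

With the shifts in hand, you can set the barriers themselves side by side, in the same order of levels. How high is the passage through the four-atom ring? The answer of the calculation is that with the saddle point and the minima on both sides kept as optimised at B3LYP-D3(BJ)/def2-SVP, the barrier in electronic energy above the minimum at the reactant end of the path in the gas phase comes to 78.4 kcal/mol at B3LYP-D3(BJ)/def2-SVP, 83.1 kcal/mol at M06-2X/def2-TZVP and 81.1 kcal/mol at ωB97M-V/def2-TZVP.

One question is left: where do the two products lie relative to the starting molecule? At the level of the geometries the step has a reaction energy in electronic energy between the minima at the two ends of the path at B3LYP-D3(BJ)/def2-SVP in the gas phase that comes to 20.5 kcal/mol. The second level yields a reaction energy in electronic energy between the minima at the two ends of the path at M06-2X/def2-TZVP//B3LYP-D3(BJ)/def2-SVP in the gas phase that comes to 23.5 kcal/mol. For the third level you can note a reaction energy in electronic energy between the minima at the two ends of the path at ωB97M-V/def2-TZVP//B3LYP-D3(BJ)/def2-SVP in the gas phase that comes to 23.5 kcal/mol.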